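Which groups sit on the reacting atoms of `COC(=O)[c:5]1o[cH:4][cH:9][cH:6]1.COC(=O)C[CH:7]=[O:1]>>COC(=O)C[C@H:7]1[C@@:5]2(C(=O)OC)O[C@H:4]([CH:9]=[CH:6]2)[O:1]1`? C5 carries an ester group and stands next to the ring oxygen, while C4, on the other side of that oxygen, carries hydrogen. C7 is the aldehyde carbon, double-bonded to O1, and it bears a methylene that leads to a second ester group. Two bonds form, C5-C7 and C4-O1. C7-O1 drops to a single bond, C5-C6 and C9-C4 each drop to a single bond, and C6-C9 rises to a double bond.

The step drawn here, read from left to right, is a hetero-Diels-Alder reaction of a diene with a heterodienophile.

What should such a step cost? The forecaster reasoned that the furan ring should give up a special stabilisation and that the ester on C5 should deactivate it further. It expected both to add to the barrier. The forecaster reasoned that two pi bonds should become two sigma bonds and that this should release energy. It expected the lost ring stabilisation, the oxygen-bridged bicycle and a weak new C4-O1 bond to offset part of that gain. The forecaster concluded that the step should still run downhill.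

What exactly is being quoted once a number appears? Unless something else is named, an energy here is an electronic energy at ωB97M-V/def2-TZVP on geometries from B3LYP-D3(BJ)/def2-SVP in the gas phase and a barrier is counted from the separated molecules. For this step the calculation gives a barrier of 21.4 kcal/mol at ωB97M-V/def2-TZVP//B3LYP-D3(BJ)/def2-SVP in the gas phase, in electronic energy, above the separated molecules. The blind forecast of 27.0 kcal/mol for the barrier in electronic energy above the separated molecules at ωB97M-V/def2-TZVP//B3LYP-D3(BJ)/def2-SVP in the gas phase proved 5.6 kcal/mol too high.

Must the count begin with the molecules apart? The two partners can first form a complex, and that offers a second zero. That zero brings a barrier of 30.2 kcal/mol at ωB97M-V/def2-TZVP//B3LYP-D3(BJ)/def2-SVP in the gas phase, in electronic energy, above the complex of the two partners. How far apart do the two zeros lie on the level of the geometries? Counted from the complex of the two partners the barrier in electronic energy at B3LYP-D3(BJ)/def2-SVP in the gas phase is 12.2 kcal/mol higher than counted from the separated molecules. One caution: in a basis of this size each partner borrows the other's basis functions once the two are close, which lowers the complex and the transition state by a few kcal/mol against the separated molecules (basis-set superposition).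

What happens to the barrier when only the method is exchanged? In the calculation, on the geometries optimised at B3LYP-D3(BJ)/def2-SVP, the saddle point's and those of the minima on both sides, the barrier in electronic energy above the separated molecules in the gas phase comes to 20.1 kcal/mol at B3LYP-D3(BJ)/def2-SVP, 19.6 kcal/mol at B3LYP-D3(BJ)/6-31G(d), 16.5 kcal/mol at PBE0-D3(BJ)/def2-SVP, 21.1 kcal/mol at PBE0-D3(BJ)/def2-TZVP and 21.4 kcal/mol at ωB97M-V/def2-TZVP. Now the shifts, one level at a time. For the same functional with the other double-zeta basis, with B3LYP-D3(BJ)/def2-SVP as the reference, B3LYP-D3(BJ)/6-31G(d)//B3LYP-D3(BJ)/def2-SVP moves the barrier, counted from the separated molecules, by no more than 0.5 kcal/mol, in electronic energy in the gas phase: the two values count as about the same. For the other functional on the same basis, with B3LYP-D3(BJ)/def2-SVP as the reference, PBE0-D3(BJ)/def2-SVP//B3LYP-D3(BJ)/def2-SVP gives a barrier, counted from the separated molecules, that is 3.6 kcal/mol lower, in electronic energy in the gas phase. For that functional on the triple-zeta basis, with B3LYP-D3(BJ)/def2-SVP as the reference, PBE0-D3(BJ)/def2-TZVP//B3LYP-D3(BJ)/def2-SVP moves the barrier, counted from the separated molecules, by no more than 1.0 kcal/mol, in electronic energy in the gas phase: the two values count as about the same.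

Where does the step lead? The step has a reaction energy of 0.1 kcal/mol at ωB97M-V/def2-TZVP//B3LYP-D3(BJ)/def2-SVP in the gas phase, in electronic energy, between the separate, relaxed molecules of the two sides. The blind forecast of -7.0 kcal/mol for the reaction energy in electronic energy between the separate, relaxed molecules of the two sides at ωB97M-V/def2-TZVP//B3LYP-D3(BJ)/def2-SVP in the gas phase proved 7.1 kcal/mol too low. The path has a reaction energy of 8.9 kcal/mol at ωB97M-V/def2-TZVP//B3LYP-D3(BJ)/def2-SVP in the gas phase, in electronic energy, between the minima at the two ends of the path. The path also has a reaction energy of 16.9 kcal/mol at B3LYP-D3(BJ)/def2-SVP in the gas phase, in electronic energy, between the minima at the two ends of the path.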